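`CO/[CH:2]=[CH:7]/[CH:9]=[CH2:4].C[C:8](c1ccco1)=[S:6]>>CO[C@@H:2]1[CH:7]=[CH:9][CH2:4][C@@:8](C)(c2ccco2)[S:6]1`

`CC(=O)O/[CH:2]=[CH:7]/[CH:9]=[CH2:4].C[C:8](c1ccco1)=[S:6]>>CC(=O)O[C@H:2]1[CH:7]=[CH:9][CH2:4][C@:8](C)(c2ccco2)[S:6]1`

As drawn, from left to right, either reaction is a hetero-Diels-Alder reaction of a diene with a thiocarbonyl compound.

Both reactions use the same thiocarbonyl compound. Its carbon C8 is double-bonded to the sulfur S6 and carries a methyl group and a furan ring, attached through the ring carbon next to the furan oxygen. Both also use a four-carbon diene chain, with double bonds at C7-C2 and C4-C9 joined by the single bond C9-C7. C4 is a bare methylene end.

The bond changes are the same in each reaction. C4-C8 forms and C2-S6 forms, closing a six-membered ring through C2, C7, C9, C4, C8 and S6. No bond breaks. C7-C2, C4-C9 and C8-S6 each drop to a single bond, and C9-C7 rises to a double bond.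

The one change is the group on C2, an atom that gains a bond to S6. In the methoxy member, that group is an oxygen on C2 with a methyl group on it. In the acetoxy member, it is an oxygen on C2 with an acetyl group on it, the carbonyl carbon being bonded to that oxygen.

Each product is a six-membered ring holding the sulfur S6 and a ring double bond at C9-C7. C2 stands on one side of the sulfur and carries the methoxy or acetoxy group. C8 stands on the other side and carries the methyl group and the furan ring. Both C2 and C8 are drawn as stereocentres.

No lower barrier is named where the two lie within 1.0 kcal/mol; no structure is optimised anew for the other kind of energy: geometries and harmonic frequencies are those of B3LYP-D3(BJ)/def2-SVP; every barrier below is computed at B3LYP-D3(BJ)/def2-SVP in the gas phase; both members' barriers are counted from the separated molecules; 298.15 K and 1 atm, ideal gas, are the conditions of the free energies; two freely moving molecules have become one body at the saddle point, which trades translation and rotation for vibration, and the free energy counts this trade where the electronic energy does not.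

The methoxy member comes to a barrier of 7.5 kcal/mol in electronic energy, the acetoxy member to one of 7.5 kcal/mol, alike to the tenth and so too close to call.

In free energy the calculation gives 21.9 kcal/mol for the methoxy member and 23.3 kcal/mol for the acetoxy member; between the two lies a gap of 1.4 kcal/mol, the methoxy member being the lower.

From electronic energy to free energy the methoxy member's barrier moves by +14.4 kcal/mol and the acetoxy member's by +15.8 kcal/mol; with its sign, as the acetoxy member's barrier less the methoxy member's, the gap reads 0.0 kcal/mol and then +1.4 kcal/mol: a move of 1.4 kcal/mol.

Across 80 counted pairs of 107 reactions in this class, the same change of the kind of energy moves a barrier by 14.8 kcal/mol in the median and a pair's gap by 0.2 kcal/mol, sizes without sign; eight of ten gaps move by 0.6 kcal/mol or less; the order that is called in electronic energy, in 57 pairs, stands in free energy in 54, is turned round in none and is too close to call in 3; the class's count takes in this pair too.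

When a further pair of the class is taken up, the gap in free energy is estimated as the gap in electronic energy, plus or minus 0.6 kcal/mol in eight cases of ten; a barrier by itself moves by 14.8 kcal/mol in the median, at least twice as far as a gap (0.2 kcal/mol); how true the harmonic treatment is lies outside these numbers.

This pair's gap moves by 1.4 kcal/mol, beyond the allowance of 0.6 kcal/mol; in electronic energy the two are too close to call; in free energy the methoxy member has the lower barrier.

How often such an estimate holds was counted on some computed cases of the class; for further cases it may hold less often.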